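`Cl[C:6]1=[CH:2][CH:5]=[CH:1]C1.O=C/[CH:9]=[CH:8]/Cl`

Start with what sits around the reacting carbons. Each of the four reactions joins a substituted cyclopentadiene to one and the same aldehyde, `O=C/[CH:9]=[CH:8]/Cl`. On that partner, C9 carries the aldehyde group and C8 carries a chlorine, and the two are joined by the double bond that reacts. On the diene, the two carbons that take up the new bonds are C6 and C1. They are linked through the ring methylene on one side and through C2 and C5 on the other, in a five-membered carbon ring. C1 carries only a hydrogen, and C6 carries the group that varies. That group stands directly on a reacting atom, then, and the atom it will meet is C9, with its aldehyde.

The dienes are `Cl[C:6]1=[CH:2][CH:5]=[CH:1]C1` for the chloro member, `CO[C:6]1=[CH:2][CH:5]=[CH:1]C1` for the methoxy member, `C[C:6]1=[CH:2][CH:5]=[CH:1]C1` for the methyl member and `CC[C:6]1=[CH:2][CH:5]=[CH:1]C1` for the ethyl member. As drawn, they fall into two pairs. In the chloro and methoxy members, C6 is bonded to an atom other than carbon: a chlorine in one, the oxygen of the methoxy group in the other. In the methyl and ethyl members, C6 is bonded to a carbon, and the ethyl group reaches one carbon beyond it.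

The bond changes are shared by all four. C6-C9 forms and C1-C8 forms, while C9-C8, C6-C2 and C5-C1 each drop to a single bond and C2-C5 rises to a double bond. The reacting atoms make a ring of six atoms at the transition state. For the chloro member the step is `Cl[C:6]1=[CH:2][CH:5]=[CH:1]C1.O=C/[CH:9]=[CH:8]/Cl>>O=C[C@H:9]1[C@@:6]2(Cl)C[C@H:1]([CH:5]=[CH:2]2)[C@@H:8]1Cl`. In every product the ring methylene is left as a one-carbon bridge between C6 and C1, and C6 is bonded to its group, C2, that methylene and C9.

What should the group on C6 do to the barrier? The forecaster reasoned that the aldehyde would pull electrons out of the partner's double bond and that the diene would supply them. The forecaster reasoned that the barrier would then depend on two things: how strongly the group on C6 would push electrons into the diene and how much room it would take up at the forming C6-C9 bond. A stronger push should lower the barrier, and a larger group should raise it. The forecaster expected that the methoxy member would have the lowest barrier. It reasoned that the oxygen lone pair would feed the diene directly and that the group would take up no more room than ethyl. The methyl member should come next, with a small group and a weaker push. The ethyl member should push about as well as methyl. The forecaster thought that its extra carbon would stand in the way at C6 and put it slightly above the methyl member. The forecaster argued that chlorine would draw electrons away through its bonds and return few through its lone pairs. It reasoned that the chloro member would have the highest barrier.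

To put numbers on this, energies are given in electronic energy at ωB97M-V/def2-TZVP//B3LYP-D3(BJ)/def2-SVP in the gas phase, unless something else is named, and a barrier is counted from the separated molecules. The members are compared by their exo transition states, and the endo ones are left out. The blind forecast that the barriers would rise in the order the methoxy member, the methyl member, the ethyl member and the chloro member holds as far as the calculation tells them apart: in rising order of the barrier in electronic energy above the separated molecules at ωB97M-V/def2-TZVP//B3LYP-D3(BJ)/def2-SVP in the gas phase: the methoxy member, 12.3 kcal/mol; the ethyl member, 13.4 kcal/mol, and the methyl member, 13.4 kcal/mol, about the same; the chloro member, 15.2 kcal/mol. Across the four members the barriers span a range of 2.9 kcal/mol between the lowest and the highest value of the barrier in electronic energy above the separated molecules at ωB97M-V/def2-TZVP//B3LYP-D3(BJ)/def2-SVP in the gas phase in the series.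

Now the whole step, from the starting molecules to the product. In rising order of the reaction energy in electronic energy between the separate, relaxed molecules of the two sides at ωB97M-V/def2-TZVP//B3LYP-D3(BJ)/def2-SVP in the gas phase: the chloro member, -31.0 kcal/mol, and the methyl member, -30.1 kcal/mol, and the ethyl member, -30.0 kcal/mol, about the same; the methoxy member, -28.2 kcal/mol.

Next, the new bond between C6 and C9. In the optimised structures, in rising order of the length of C6-C9 at the transition state: the chloro member, 2.51 Å; the ethyl member, 2.58 Å, and the methyl member, 2.60 Å, about the same; the methoxy member, 2.83 Å. Does this distance go along with the barrier here?

Among the four members, in every pair that differs in both, the lower barrier in electronic energy above the separated molecules at ωB97M-V/def2-TZVP//B3LYP-D3(BJ)/def2-SVP in the gas phase goes with the longer C6-C9 distance at the transition state.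

For the next numbers, the charges are IAO charges and the bond orders are of Wiberg's kind, in the IAO basis, at B3LYP-D3(BJ)/def2-SVP. In rising order of the charge on C6 at the transition state: the chloro member, 0.02 e; the ethyl member, 0.08 e, and the methyl member, 0.08 e, about the same; the methoxy member, 0.27 e. Does the charge on C6 go along with the barrier as well?

Among the four members, in every pair that differs in both, the lower barrier in electronic energy above the separated molecules at ωB97M-V/def2-TZVP//B3LYP-D3(BJ)/def2-SVP in the gas phase goes with the more positive charge on C6 at the transition state.

The carbon across from C6 on the partner is C9. In rising order of the charge on C9 at the transition state: the methoxy member, -0.28 e; the ethyl member, -0.24 e, and the methyl member, -0.24 e, and the chloro member, -0.23 e, about the same. At C1 and C8, the methoxy member shows a charge of -0.13 e on C1 at the transition state of the methoxy member and a charge of -0.08 e on C8. The chloro member shows a charge of -0.11 e on C1 at the transition state of the chloro member and a charge of -0.10 e on C8.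

How far have the two new bonds come? The transition state is early in all four members. For the pair with an atom other than carbon on C6, the two forming bonds have made 36% of their change in bond order on average at the transition state of the chloro member, and the two forming bonds have made 30% of their change in bond order on average at the transition state of the methoxy member. For the pair with a carbon on C6, the two forming bonds have made 35% of their change in bond order on average at the transition state of the methyl member, and the two forming bonds have made 35% of their change in bond order on average at the transition state of the ethyl member. And which of the two bonds has come further in each member? At the transition state of the chloro member, C6-C9 is less advanced than C1-C8, and at the transition state of the methoxy member, C6-C9 is less advanced than C1-C8. In the other pair, at the transition state of the methyl member, C1-C8 is further along than C6-C9, and at the transition state of the ethyl member, C1-C8 is further along than C6-C9. On how evenly the two bonds change, in rising order of the synchronicity at the transition state: the methoxy member, 0.41; the methyl member, 0.63, and the ethyl member, 0.65, and the chloro member, 0.68, about the same.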